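Look at the starting material before anything else: `COC(=O)c1c[c:1]([O:8][CH2:11][CH:9]=[CH2:5])[cH:6][cH:4][cH:7]1`. You have a benzene ring with a methyl ester group on one carbon and an allyl ether on another. The ether oxygen O8 sits on ring carbon C1, and the ester group stands two ring positions away from C1. On the other side of C1 lies C6, a ring carbon that still bears a hydrogen. O8 is bonded to the methylene carbon C11 of the allyl group. C11 is bonded to C9, and C9 is bonded to the terminal alkene carbon C5.

Now the product: `COC(=O)C1=C[C:1](=[O:8])[C@@H:6]([CH2:5][CH:9]=[CH2:11])[CH:4]=[CH:7]1`. What has to happen? C6-C5 forms, and O8-C11 breaks. In the drawn structures C1-O8 rises to a double bond, and C11-C9 rises to a double bond as well. C9-C5 drops to a single bond. The allyl group has turned end for end, and C6 now carries both a hydrogen and the allyl chain. The atoms C1, O8, C11, C9, C5 and C6 make up the six-membered ring at the transition state, and its shape on this path is a boat.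

What would you say from the structures alone? A forecaster reasoned that the ring's loss of its benzene character would be the main cost. It also thought that the boat shape should add to that cost, and that the ester group should add slightly. On timing, the forecaster argued that cleaving the bond from oxygen to the allyl carbon would be costly, so the new carbon-carbon bond was expected to start changing before it. The forecaster judged the step to be energetically unfavourable, and it reasoned that the transition state should therefore be late. It expected a single pass over one transition state, with no intermediate on the way.

Now we walk along the path, and two conventions come in here. For the energies, barriers are counted from the minimum at the reactant end of the path; unless something else is named they are given in electronic energy, in the gas phase, at B3LYP-D3(BJ)/def2-SVP. For the bonds, bond orders are Wiberg bond orders in the IAO basis and charges are IAO charges.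

Where do the two key bonds stand at the start of the stretch? In the calculation, 3% into the stretch of the path in which the bonds change, the electronic energy at B3LYP-D3(BJ)/def2-SVP in the gas phase stands at 16.0 kcal/mol above the minimum at the reactant end of the path; C6-C5 is 2.69 Å long (bond order 0.03), O8-C11 is 1.53 Å long (0.85).

Keep your eye on the same two distances and go on to the top. How high is it? The path's own level yields a barrier in electronic energy above the minimum at the reactant end of the path at B3LYP-D3(BJ)/def2-SVP in the gas phase that comes to 38.1 kcal/mol. A single-point energy on the same geometry gives a barrier in electronic energy above the minimum at the reactant end of the path at ωB97M-V/def2-TZVP//B3LYP-D3(BJ)/def2-SVP in the gas phase that comes to 45.1 kcal/mol. On the height, the blind forecast of 36.0 kcal/mol for the barrier in electronic energy above the minimum at the reactant end of the path at B3LYP-D3(BJ)/def2-SVP in the gas phase lies 2.1 kcal/mol under the calculated value.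

Where along the stretch does that summit lie? The transition state comes at 56% of the stretch of the path in which the bonds change. The blind forecast that the transition state would be late does not hold: judged by how far the bond changes have come, the transition state is central.

Which of the two bonds has moved further there? O8-C11 is further along than C6-C5 at the transition state. As to the sequence, the blind forecast that C6-C5 would change before O8-C11 along the path does not hold: along the path C6-C5 lags behind O8-C11.

Next, look beyond the summit, on the product side, again at the new carbon-carbon contact and the departing oxygen. There the computed path has this: 73% into the stretch of the path in which the bonds change, the electronic energy at B3LYP-D3(BJ)/def2-SVP in the gas phase stands at 35.6 kcal/mol above the minimum at the reactant end of the path; C6-C5 is 2.03 Å long (bond order 0.58), O8-C11 is 2.38 Å long (0.11).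

One question is left: does the path pause anywhere between the two ends? Regarding its shape, the blind forecast that the path would run in one stage holds: the path has a single stage.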